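`[CH:5]#[N+:2][CH2-:7].COC[C:3]#[CH:8]>>COC[C:3]1=[CH:8][CH:5]=[N:2][CH2:7]1`

`[CH:5]#[N+:2][CH2-:7].Fc1ccc([C:3]#[CH:8])cc1>>Fc1ccc([C:3]2=[CH:8][CH:5]=[N:2][CH2:7]2)cc1`

As drawn, from left to right, either reaction is a 1,3-dipolar cycloaddition of a nitrile ylide to an alkyne.

Same in the methoxymethyl member and the 4-fluorophenyl member: the nitrile ylide `[CH:5]#[N+:2][CH2-:7]`, a three-atom chain C5, N2, C7. C5 carries one hydrogen and is drawn triply bonded to N2, which holds the formal plus charge; C7 is a methylene end with the formal minus charge. In each alkyne the triple bond runs between C3 and C8, and C8 carries a hydrogen. Two bonds form in each reaction: C5-C8 forms between the two hydrogen-bearing ends, and C7-C3 forms between the methylene end and the substituted alkyne carbon. Nothing is drawn as breaking; C8-C3 is drawn triple in the alkyne and double in the product.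

The one group that changes sits directly on C3, an atom that takes on a new bond. In the methoxymethyl member, `C#CCOC`, it is a methylene linked through oxygen to a methyl. In the 4-fluorophenyl member, `C#Cc1ccc(F)cc1`, it is a benzene ring with fluorine para to the point of attachment.

Each product is a five-membered ring of one nitrogen and four carbons, with a carbon-carbon double bond, a carbon-nitrogen double bond and one ring methylene. In `COC[C:3]1=[CH:8][CH:5]=[N:2][CH2:7]1` and `Fc1ccc([C:3]2=[CH:8][CH:5]=[N:2][CH2:7]2)cc1` the ring runs C3, C8, C5, N2, C7, with the group on C3.

Both members' barriers are counted from the separated molecules; which barrier is the lower is said only for gaps over 1.0 kcal/mol; the geometries come from the gas phase for both media; electronic energy and the level B3LYP-D3(BJ)/def2-SVP apply to every barrier here.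

For the methoxymethyl member the barrier in the gas phase is 5.4 kcal/mol, for the 4-fluorophenyl member it is 6.4 kcal/mol; with 1.0 kcal/mol between the two, the barriers are too close to call.

The methoxymethyl member's barrier stands at 7.1 kcal/mol and the 4-fluorophenyl member's at 8.4 kcal/mol in a conductor-like polarizable continuum model of acetonitrile; the gap is 1.3 kcal/mol, and the lower barrier is the methoxymethyl member's.

The change from the gas phase to the conductor-like model of acetonitrile moves the methoxymethyl member's barrier by +1.7 kcal/mol and the 4-fluorophenyl member's by +2.0 kcal/mol; the gap between the two, counted as the 4-fluorophenyl member's barrier less the methoxymethyl member's, changes from +1.0 kcal/mol to +1.3 kcal/mol, by 0.3 kcal/mol.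

Among 242 counted pairs that 245 reactions of the class form, barriers move by 1.8 kcal/mol in the median, gaps by 0.4 kcal/mol, each taken without its sign; in eight of ten pairs the gap moves by 0.8 kcal/mol at most; of the 167 pairs whose gap is called in the gas phase, the order in the conductor-like model of acetonitrile is the same in 154, the reverse in none and too close to call in 13; this pair is one of those counted.

With a further pair of the class in view, the estimate of the gap in the conductor-like model of acetonitrile is the gap in the gas phase, to within 0.8 kcal/mol in eight cases of ten; the barriers themselves move at least twice as far: 1.8 kcal/mol in the median against 0.4 kcal/mol; what is counted is what the change of medium does to a pair's gap, not the error of the continuum model.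

This pair's own move of the gap, 0.3 kcal/mol, lies within the 0.8 kcal/mol that covers eight cases of ten; and an order that cannot be called in the gas phase is called in the conductor-like model of acetonitrile: the lower barrier is the methoxymethyl member's.

How often such an estimate holds was counted on some computed cases of the class; for further cases it may hold less often.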